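The forecaster thought of two cumulenes combining into a four-membered lactone with an exocyclic double bond. The step drawn here, read from left to right, is a [2+2] cycloaddition of two ketenes to a 4-alkylidene beta-lactone (the diketene type). Partner A is `CC(C)(C)C=[C:8]=[O:6]`, which bears O6 and C8, and partner B is `C[C:2](F)=[C:7]=O`, which bears C2 and C7. The drawing alone tells what must happen: two new bonds must form, C2-C8 and C7-O6. In the product, C2 bears the methyl group and the fluorine, and C8 stays doubly bonded to the carbon that bears the tert-butyl group. What else has to be known? Three things: how high the barrier is, how long each new bond is at the transition state, and where that state sits on the path.

The forecaster reasoned that C2 would be the nucleophilic terminus and would attack C8 as a strongly electrophilic central carbon. It reasoned that the methyl group would help C2 in this role. The forecaster expected O6 to close onto C7 only afterwards, since a carbonyl oxygen should be a weak nucleophile. It thought C2-C8 would be the shorter bond at the transition state, and it expected C7-O6 to stay noticeably longer. The forecaster assumed that the barrier would carry an entropy penalty for bringing two molecules together, on top of the electronic cost of the bond changes. The forecaster judged the transition state central, with one bond partly formed and the other just begun.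

Energies come next, and their convention has to be fixed: what follows is free energy (harmonic, 1 M) at ωB97M-V/def2-TZVP on geometries from B3LYP-D3(BJ)/def2-SVP in the gas phase wherever nothing else is named, with each barrier counted from the separated molecules. To start with the balance of the whole step, the calculation sets a -25.8 kcal/mol reaction energy in free energy (harmonic, 1 M) between the separate, relaxed molecules of the two sides at ωB97M-V/def2-TZVP//B3LYP-D3(BJ)/def2-SVP in the gas phase. How high is the climb on the way there? The answer is a 26.1 kcal/mol barrier in free energy (harmonic, 1 M) above the separated molecules at ωB97M-V/def2-TZVP//B3LYP-D3(BJ)/def2-SVP in the gas phase. The blind forecast of 30.0 kcal/mol for the barrier in free energy (harmonic, 1 M) above the separated molecules at ωB97M-V/def2-TZVP//B3LYP-D3(BJ)/def2-SVP in the gas phase came out 3.9 kcal/mol too high.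

How many stages does the path have? The path has a single stage, with a single imaginary frequency of 278i cm-1 at its saddle point. Now the geometry. What is the yardstick for C2-C8? The path ends with C2-C8 measuring 1.52 Å at the product end of the path. The optimised structure then has C2-C8 measuring 1.79 Å at the transition state. The forecast of 2.10 Å for C2-C8 came out 0.31 Å too long.

The other new bond needs the same two figures. Its end point is C7-O6 measuring 1.39 Å at the product end of the path. Going back along the path, one meets C7-O6 measuring 2.78 Å at the transition state. The forecast of 2.45 Å for C7-O6 came out 0.33 Å too short.

Lengths alone leave the state of each bond open, and a further measure comes in: by bond order is meant the Wiberg bond order in the IAO basis, by charge the IAO charge, at B3LYP-D3(BJ)/def2-SVP. In the product, C2-C7 and C8-O6 each drop to a single bond. Their computed values are a bond order of 1.20 for C2-C7 at the transition state and a bond order of 1.59 for C8-O6. How far have the new bonds come? The calculation assigns a bond order of 0.54 for C2-C8 and a bond order of 0.09 for C7-O6. C2-C8 stands at 56% of its change in bond order, and C7-O6 stands at 9% of its change in bond order. On average the two forming bonds stand at 32% of their change in bond order, with a synchronicity of 0.28 at the transition state. As for the position of the saddle point along the path, the blind forecast that the transition state would be central does not hold: the transition state is early.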